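`[c:4]1([O-:9])c(cc(/C=N\NC(c2c(C)nc(s2)N)=O)cc1)[N+]([O-])=O.[CH3:1][Cl:8]`

The bonds at stake are O9-C1 and C1-Cl8, in the step `[c:4]1([O-:9])c(cc(/C=N\NC(c2c(C)nc(s2)N)=O)cc1)[N+]([O-])=O.[CH3:1][Cl:8]>>[CH3:1][O:9][c:4]1ccc(cc1[N+](=O)[O-])/C=N\NC(=O)c1sc(nc1C)N.[Cl-:8]`. O9-C1 forms between the oxygen of the aryloxide and the methyl carbon C1, and C1-Cl8 breaks, which puts chloride on the product side. In the reactant O9 bears the negative charge and is bonded to the ring carbon C4, and the nitro group stands on the ring carbon next to C4. As drawn, the step is a halide displacement at carbon by an aryloxide.

How high is the saddle point between these two sides? And is its height one number, whichever kind of energy is taken and wherever the count begins?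

For a first figure, gas-phase electronic energy is meant, counted from the separate molecules, if nothing else is said. Behind the coordinates and energies stands a neural network potential, OrbMol v2.

What, then, is the bare electronic barrier? The calculation gives the step a barrier of 14.0 kcal/mol in electronic energy above the isolated molecules. The path started from one initial conformer.

What changes when the vibrations enter? In the treatment of low modes after Grimme, each vibration's entropy lies between that of a harmonic oscillator and that of a free rotor, the softer the vibration the closer to the rotor, while zero-point energy and enthalpy stay harmonic. Free energy (low modes treated after Grimme, at 298 K and 1 atm) in place of electronic energy lifts the barrier from the separate molecules by 11.9 kcal/mol. The computed saddle point has a barrier of 25.9 kcal/mol in free energy above the separate molecules.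

From where is the barrier counted? The substrate and the chloromethane are two partners, and the reactant side can be taken either with the two apart or with the two in contact. The electronic barrier is 8.4 kcal/mol higher from the partners' complex than from the separate molecules.

Which numbers belong to the second count? In the calculation this step has a barrier of 22.4 kcal/mol in electronic energy above the partners' complex. Turning to free energy, this step has a barrier of 24.3 kcal/mol in free energy above the partners' complex. The potential imitates ωB97M-V in def2-TZVPD.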